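I begin with the drawing: `c1ccc(-c2scc(n2)Cl)c(c1)C(=O)NCC12CC[N:7](CC1)CC2.C(NC)(=O)[CH2:9][Cl:5]>>CNC(=O)[CH2:9][N@+:7]12CC[C@](CNC(=O)c3ccccc3-c3nc(Cl)cs3)(CC1)CC2.[Cl-:5]`. The forecaster reasoned that two neutral partners would become an ion pair. It reasoned that the charges would have to develop against their mutual attraction alone. As drawn, the step is a halide displacement at carbon by a tertiary amine.

I read the atoms myself. The substrate holds a bicyclic amine cage, and N7 is one of its bridgeheads. The opposite bridgehead carbon carries a methylene linked to a benzamide. The ring of that benzamide bears a chlorinated thiazole. The chlorine on the thiazole stays where it is. In the chloroacetamide, C9 is the methylene carbon between the amide carbonyl and Cl5. N7-C9 forms and C9-Cl5 breaks. In the product N7 has four carbon neighbours and a formal positive charge, and Cl5 is chloride.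

Now I go back to the forecast. The forecaster judged the cage nitrogen an unusually good nucleophile. It reasoned that the cage would tie back its three arms and expose the lone pair. The forecaster thought the amide carbonyl should activate C9 through its acceptor orbital and its dipole. It assumed that the amide hydrogen could sit close to the departing chloride and help the ion pair form. The forecaster argued that the binding between the two partners would be partly lost in the collinear approach. The forecaster concluded that the good nucleophile and the activated carbon should lower the barrier, and it expected the lost binding to work against that. The forecaster reasoned that the same two features should make the transition state somewhat earlier than in unactivated cases but still clearly advanced. It then guessed one length for C9-Cl5 and one for N7-C9 at the transition state. That is the whole forecast.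

Now the calculation. The energies and coordinates rest on OrbMol v2 (a neural network potential). Here the measure is gas-phase electronic energy, from the complex of the two partners, if nothing else is said.

How high is the step? The computation returns a 25.2 kcal/mol barrier. The blind guess of 18.0 kcal/mol for the barrier ended up 7.2 kcal/mol too low. A single initial conformer stands behind the barrier.

Next I look at the two changing bonds. For these numbers, GFN2-xTB supplied charges and Wiberg bond orders. The saddle point has an N7-C9 bond order of 0.35 in the transition state and a C9-Cl5 bond order of 0.52.

I turn to distances, nitrogen side first. The product has an N7-C9 distance of 1.50 Å at the product end of the path. The computed saddle point has an N7-C9 distance of 2.03 Å in the transition state. The guess of 2.03 Å for N7-C9 proved right to the printed digit.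

Then the chlorine side. The reactant has C9-Cl5 of length 1.79 Å at the path's start. The saddle point has C9-Cl5 at 2.29 Å at the saddle point. The forecast of 2.33 Å for C9-Cl5 was 0.04 Å too long. The potential was fitted to ωB97M-V/def2-TZVPD.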